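The first thing to catch the eye in `Fc1cc(F)cc([C:6](/[CH:1]=[CH:5]\[CH3:2])=[O:4])c1>>Fc1cc(F)cc(/[C:6](=[CH:1]/[CH:5]=[CH2:2])[OH:4])c1` is the methyl group at C2, cis to the carbonyl group. The forecaster reasoned that this group could pass H2 across to the carbonyl oxygen O4. The step drawn here, read from left to right, is a [1,5] sigmatropic shift of hydrogen from a methyl group, cis to the carbonyl group, to the oxygen of an enone or enal, giving a dienol.

Read off the two sides, H2-C2 breaks and H2-O4 forms. Around them the drawn skeleton rearranges: C2-C5 rises to a double bond, C1-C6 rises to a double bond, C5-C1 drops to a single bond and C6-O4 drops to a single bond. C2 starts as a methyl carbon and ends as a methylene end of the diene; O4 starts as a carbonyl oxygen and ends as the oxygen of a hydroxyl group. The difluorophenyl ring stands on C6, and none of its bonds changes as drawn.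

The forecaster mistakenly judged the methyl hydrogens to be unactivated, when in fact they are allylic and γ to the carbonyl group. It reasoned that the carbon-hydrogen bond would have to stretch substantially on the way to the transition state. The forecaster judged the dienol to be less stable than the ketone, so it concluded that the step would take up energy. From that the forecaster inferred a late transition state that should resemble the product. The forecaster pictured the hydrogen nearer to oxygen than to carbon at that point. The forecaster argued that a hydrogen bridging two atoms while the pi system reorganises should cost energy, and it expected the energy taken up by the step to raise the barrier further.

Energies come next, and a convention with them: unless something else is named, an energy here is an electronic energy at B3LYP-D3(BJ)/def2-SVP in the gas phase and a barrier is counted from the reactant at its lowest located minimum. For the step as drawn the calculation gives a 9.3 kcal/mol reaction energy at B3LYP-D3(BJ)/def2-SVP in the gas phase, in electronic energy, between the reactant and the product, each at its lowest located minimum. The climb to the saddle point comes out as a 27.3 kcal/mol barrier at B3LYP-D3(BJ)/def2-SVP in the gas phase, in electronic energy, above the reactant at its lowest located minimum. The blind forecast of 35.0 kcal/mol for the barrier in electronic energy above the reactant at its lowest located minimum at B3LYP-D3(BJ)/def2-SVP in the gas phase came out 7.7 kcal/mol too high.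

Geometry is the next question, taken one bond at a time. The saddle point carries a single imaginary frequency of 1799i cm-1. Of the stretching of the two forming and breaking bonds in the imaginary mode, H2-O4 makes up 55%. The breaking bond starts from an H2-C2 distance of 1.10 Å at the reactant end of the path. In the optimised structure of the saddle point one finds an H2-C2 distance of 1.39 Å at the transition state. The forecast of 1.42 Å for H2-C2 came out 0.03 Å too long, which counts as a hit. On the oxygen side stands an H2-O4 distance of 1.25 Å. The forecast of 1.22 Å for H2-O4 came out 0.03 Å too short, which counts as a hit. The finished bond has an H2-O4 distance of 0.97 Å at the product end of the path.

How far the bonds have come is a question of bond orders and charges, and the charges are IAO charges and the bond orders are of Wiberg's kind, in the IAO basis. The two bonds to H2 appear as H2-O4 with a bond order of 0.42 at the transition state and H2-C2 with a bond order of 0.43. In the carbon chain the computed structure has C2-C5 with a bond order of 1.39 and C5-C1 with a bond order of 1.43. Beside these, toward the oxygen, stand C1-C6 with a bond order of 1.34 and C6-O4 with a bond order of 1.39. H2-O4 has covered 50% of the way to its product bond order. H2-C2 has covered 55% of the way to its product bond order. The two forming and breaking bonds have made 53% of their change in bond order on average. At the transition state, H2-C2 and H2-O4 are about equally far along. The calculation assigns the pair a synchronicity of 0.96 at the transition state. Along the path the bonds change in one stage.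

Charge on the migrating atom goes from 0.16 e on H2 at the reactant end of the path to 0.27 e on H2 at the transition state. The carbon it leaves has -0.39 e on C2 at the reactant end of the path and then -0.45 e on C2 at the transition state.

Last comes the place of the saddle point along the path. The blind forecast that the transition state would be late does not hold: the saddle point is central.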